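`N#Cc1ccc([N:4]=[N+:9]=[N-:1])cc1.C1CC1[C:2]#[CH:3]`

On every azide in this series the nitrogen N4 carries an aryl ring. On the alkyne the carbon C2 carries a cyclopropyl group and C3 carries a hydrogen. The alkyne is the same molecule throughout, `C#CC1CC1`. N1 is the terminal nitrogen of the azide, and N9 is the central one, bonded to N4 and N1. The 4-cyanophenyl member can stand as the drawing for all five: `N#Cc1ccc([N:4]=[N+:9]=[N-:1])cc1.C1CC1[C:2]#[CH:3]>>N#Cc1ccc(-[n:4]2[n:9][n:1][cH:3][c:2]2C2CC2)cc1`.

What happens to these atoms as drawn? N4-C2 forms and N1-C3 forms in the same step, and this joins the azide to the alkyne. At the transition state the reacting atoms N4, N9, N1, C3 and C2 form a ring of five atoms. In the product that ring is a triazole with the aryl group on N4 and the cyclopropyl group on the neighbouring C2, and C3 keeps its hydrogen.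

Where do the members differ? Only in the aryl ring on N4, so the place of each group is counted from the ring carbon that bears N4. In the 4-cyanophenyl member the cyano group stands para to that carbon. The azide of the 3-cyanophenyl member, `N#Cc1cccc([N:4]=[N+:9]=[N-:1])c1`, has the same group meta to it. The azide of the 3-chlorophenyl member, `[N-:1]=[N+:9]=[N:4]c1cccc(Cl)c1`, has a chlorine in the meta place. The azide of the 2-chlorophenyl member, `[N-:1]=[N+:9]=[N:4]c1ccccc1Cl`, has its chlorine ortho, on the ring atom right next to the one that bears N4. The azide of the pentafluorophenyl member, `[N-:1]=[N+:9]=[N:4]c1c(F)c(F)c(F)c(F)c1F`, has no ring hydrogen left, with fluorine on all five free ring positions, two of them ortho. As drawn, two members carry a cyano group, two carry one chlorine, and one carries fluorine alone. Two of the five, the 2-chlorophenyl and the pentafluorophenyl member, have a group right beside the carbon that bears N4.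

What might these changes do to the climb? The forecaster thought that the differences would come entirely from the aryl ring, since the alkyne would be the same throughout. The forecaster reasoned that an azide with less electron density would pair better with this alkyne and give a lower barrier. The forecaster expected that the pentafluorophenyl member would have the lowest barrier, with five fluorines pulling on the ring. It reasoned that the ortho fluorines would also twist the ring and weaken the conjugation of the azide. The forecaster thought that the 4-cyanophenyl member would come next, because a cyano group para to the azide should act directly on N4. The 3-cyanophenyl member should then sit slightly above it, with only the inductive pull of the group reaching the azide. The 3-chlorophenyl member would stand higher still, with a weaker inductive pull from the meta place. The forecaster judged that the 2-chlorophenyl member would have the highest barrier, because the chlorine should get in the way of the cyclopropyl group on C2.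

How high are the barriers? Unless something else is named, barriers are counted from the separated molecules and given in electronic energy, in the gas phase, at ωB97M-V/def2-TZVP//B3LYP-D3(BJ)/def2-SVP. The blind forecast that the barriers would rise in the order the pentafluorophenyl member, the 4-cyanophenyl member, the 3-cyanophenyl member, the 3-chlorophenyl member and the 2-chlorophenyl member does not hold: in rising order of the barrier in electronic energy above the separated molecules at ωB97M-V/def2-TZVP//B3LYP-D3(BJ)/def2-SVP in the gas phase: the pentafluorophenyl member, 16.6 kcal/mol, and the 2-chlorophenyl member, 17.3 kcal/mol, about the same; the 3-cyanophenyl member, 18.7 kcal/mol, and the 4-cyanophenyl member, 18.8 kcal/mol, and the 3-chlorophenyl member, 19.1 kcal/mol, about the same. Across the five the calculation spans a range of 2.5 kcal/mol between the lowest and the highest value of the barrier in electronic energy above the separated molecules at ωB97M-V/def2-TZVP//B3LYP-D3(BJ)/def2-SVP in the gas phase in the series. Beside it stands a range of 2.4 kcal/mol between the lowest and the highest value of the barrier in electronic energy above the separated molecules at B3LYP-D3(BJ)/def2-SVP in the gas phase in the series.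

What does each whole reaction come to, from azide and alkyne to triazole? For the para cyano ring the calculation has a reaction energy for the 4-cyanophenyl member of -70.7 kcal/mol in electronic energy between the separate, relaxed molecules of the two sides at ωB97M-V/def2-TZVP//B3LYP-D3(BJ)/def2-SVP in the gas phase. Moving the cyano group to the meta place brings a reaction energy for the 3-cyanophenyl member of -71.2 kcal/mol in electronic energy between the separate, relaxed molecules of the two sides at ωB97M-V/def2-TZVP//B3LYP-D3(BJ)/def2-SVP in the gas phase. With chlorine in that place there stands a reaction energy for the 3-chlorophenyl member of -71.1 kcal/mol in electronic energy between the separate, relaxed molecules of the two sides at ωB97M-V/def2-TZVP//B3LYP-D3(BJ)/def2-SVP in the gas phase. With chlorine ortho comes a reaction energy for the 2-chlorophenyl member of -73.9 kcal/mol in electronic energy between the separate, relaxed molecules of the two sides at ωB97M-V/def2-TZVP//B3LYP-D3(BJ)/def2-SVP in the gas phase. The ring with five fluorines has a reaction energy for the pentafluorophenyl member of -72.2 kcal/mol in electronic energy between the separate, relaxed molecules of the two sides at ωB97M-V/def2-TZVP//B3LYP-D3(BJ)/def2-SVP in the gas phase. Does the reaction energy go along with the barrier here?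

Among the five members, in every pair that differs in both, the lower barrier in electronic energy above the separated molecules at ωB97M-V/def2-TZVP//B3LYP-D3(BJ)/def2-SVP in the gas phase goes with the lower reaction energy between the separate, relaxed molecules of the two sides; in one further pair the barrier differs though the reaction energy does not.

Now the saddle point of each member. By bond order is meant the Wiberg bond order in the IAO basis, by charge the IAO charge, at B3LYP-D3(BJ)/def2-SVP. The transition state is early in all five members. In the two cyano members the optimised structures have 2.34 Å for N4-C2 and 2.06 Å for N1-C3 at the transition state of the 4-cyanophenyl member, and 2.34 Å for N4-C2 and 2.06 Å for N1-C3 at the transition state of the 3-cyanophenyl member. With chlorine on the ring they have 2.31 Å for N4-C2 and 2.08 Å for N1-C3 at the transition state of the 3-chlorophenyl member, and 2.27 Å for N4-C2 and 2.08 Å for N1-C3 at the transition state of the 2-chlorophenyl member. The fluorinated ring has 2.30 Å for N4-C2 and 2.08 Å for N1-C3 at the transition state of the pentafluorophenyl member. Does the N4-C2 distance at the transition state go along with the barrier?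

Among the five members, in every pair that differs in both, the lower barrier in electronic energy above the separated molecules at ωB97M-V/def2-TZVP//B3LYP-D3(BJ)/def2-SVP in the gas phase goes with the shorter N4-C2 distance at the transition state; in one further pair the barrier differs though that distance does not.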